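A: On the left of `CO[C:3](=[CH2:1])[CH-:7][N+:9]#[C:6]c1ccc(C#N)cc1>>CO[C:3]1=[CH:7][N:9]=[C:6](c2ccc(C#N)cc2)[CH2:1]1`, C3 carries a methoxy group and the methylene end C1, and it is bonded to C7. C7 bears the formal negative charge and one hydrogen. Its neighbour N9 bears the formal positive charge and a triple bond to C6, and C6 carries a benzene ring that bears a cyano group.

B: Which bonds must change?

A: C6-C1 forms as a new bond. C7-C3 rises to a double bond, C3-C1 drops to a single bond, and C6-N9 drops to a double bond. The product as drawn holds a five-membered ring, with the methoxy group on C3 and the benzene ring on C6, and it has no formal charges.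

A: The step drawn here, read from left to right, is a 1,5-electrocyclisation of a C-vinyl nitrile ylide.

B: Where was the saddle point located?

A: The saddle point and the minima on both sides were optimised at B3LYP-D3(BJ)/def2-SVP, and every other level here is a single point on those geometries. For the energies, the level is B3LYP-D3(BJ)/def2-SVP in the gas phase, the energies are given in electronic energy and a barrier is counted from the reactant at its lowest located minimum, unless something else is named.

B: What does each other level do to the barrier, and how high is the barrier at each? Take the shifts first.

A: Begin with the two levels that share a basis set. Set against B3LYP-D3(BJ)/def2-SVP, B3LYP/6-31G(d)//B3LYP-D3(BJ)/def2-SVP moves the barrier, counted from the reactant at its lowest located minimum, by 0.2 kcal/mol: the two values count as about the same; both barriers are in electronic energy in the gas phase.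

B: And the second level on that basis set?

A: Set against B3LYP-D3(BJ)/def2-SVP, B3LYP-D3(BJ)/6-31G(d)//B3LYP-D3(BJ)/def2-SVP lowers the barrier, counted from the reactant at its lowest located minimum, by 1.6 kcal/mol; both barriers are in electronic energy in the gas phase.

B: Then the three remaining levels, one at a time.

A: Set against B3LYP-D3(BJ)/def2-SVP, ωB97M-V/def2-TZVP//B3LYP-D3(BJ)/def2-SVP lowers the barrier, counted from the reactant at its lowest located minimum, by 1.2 kcal/mol; both barriers are in electronic energy in the gas phase. Next, set against B3LYP-D3(BJ)/def2-SVP, ωB97X-D/6-311+G(d,p)//B3LYP-D3(BJ)/def2-SVP moves the barrier, counted from the reactant at its lowest located minimum, by 0.1 kcal/mol: the two values count as about the same; both barriers are in electronic energy in the gas phase. Then, set against B3LYP-D3(BJ)/def2-SVP, ωB97X-D/def2-TZVP//B3LYP-D3(BJ)/def2-SVP moves the barrier, counted from the reactant at its lowest located minimum, by 0.4 kcal/mol: the two values count as about the same; both barriers are in electronic energy in the gas phase.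

B: And the barriers themselves, in that order?

A: In full, the barrier in electronic energy above the reactant at its lowest located minimum in the gas phase, always with the saddle point and the minima on both sides as optimised at B3LYP-D3(BJ)/def2-SVP, comes to 12.0 kcal/mol at B3LYP-D3(BJ)/def2-SVP, 12.2 kcal/mol at B3LYP/6-31G(d), 10.4 kcal/mol at B3LYP-D3(BJ)/6-31G(d), 10.8 kcal/mol at ωB97M-V/def2-TZVP, 11.9 kcal/mol at ωB97X-D/6-311+G(d,p) and 12.4 kcal/mol at ωB97X-D/def2-TZVP.

B: What about the whole step, from reactant to product?

A: The level of the geometries has a -44.0 kcal/mol reaction energy between the reactant and the product, each at its lowest located minimum, in electronic energy at B3LYP-D3(BJ)/def2-SVP in the gas phase. The two levels that share a basis set give a -44.7 kcal/mol reaction energy between the reactant and the product, each at its lowest located minimum, in electronic energy at B3LYP/6-31G(d)//B3LYP-D3(BJ)/def2-SVP in the gas phase and a -46.3 kcal/mol reaction energy between the reactant and the product, each at its lowest located minimum, in electronic energy at B3LYP-D3(BJ)/6-31G(d)//B3LYP-D3(BJ)/def2-SVP in the gas phase. Next comes a -50.4 kcal/mol reaction energy between the reactant and the product, each at its lowest located minimum, in electronic energy at ωB97M-V/def2-TZVP//B3LYP-D3(BJ)/def2-SVP in the gas phase. The last two single points give a -49.8 kcal/mol reaction energy between the reactant and the product, each at its lowest located minimum, in electronic energy at ωB97X-D/6-311+G(d,p)//B3LYP-D3(BJ)/def2-SVP in the gas phase and a -48.9 kcal/mol reaction energy between the reactant and the product, each at its lowest located minimum, in electronic energy at ωB97X-D/def2-TZVP//B3LYP-D3(BJ)/def2-SVP in the gas phase.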